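How much of the new ring exists when these two molecules reach the top of their climb?

The structures come before any answer: `N#Cc1cccc([C:2]#[N+:5][O-:6])c1.CO[C:3]#[C:1]C>>CO[c:3]1[c:2](-c2cccc(C#N)c2)[n:5][o:6][c:1]1C`.

The step drawn here, read from left to right, is a 1,3-dipolar cycloaddition of a nitrile oxide to an alkyne.

Partner A is `N#Cc1cccc([C:2]#[N+:5][O-:6])c1`, which bears C2, N5 and O6, and partner B is `C[C:1]#[C:3]OC`, which bears C1 and C3.

In partner A, C2 carries a benzene ring, and a cyano group stands meta to C2 on that ring. N5 bears a formal positive charge and O6 a formal negative one, and C2 is triply bonded to N5. In partner B, a triple bond joins C3 to C1, with a methoxy group on C3 and a methyl group on C1. Two bonds form: C2-C3 and O6-C1. The drawing thus pairs the carbon bearing the benzene ring with the carbon bearing the methoxy group, and it pairs the oxygen with the carbon bearing the methyl group. The formal charges are gone from the product, which has a five-membered ring.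

Several things have to be known. How long are the new contacts at the saddle point? How much bonding do they hold? What has happened to the bonds already present? Does the path pass through an intermediate?

That last question can be settled straight away: the path runs in one stage.

The optimised saddle point has lengths of 2.25 Å for C2-C3 and 2.38 Å for O6-C1 at the transition state. For comparison, the finished ring has C2-C3 measuring 1.44 Å at the product end of the path and O6-C1 measuring 1.36 Å.

Distances alone leave the bonding open. Bond orders are Wiberg bond orders in the IAO basis and charges are IAO charges, at B3LYP-D3(BJ)/def2-SVP.

The two new contacts show a C2-C3 bond order of 0.25 at the transition state and an O6-C1 bond order of 0.18. On the overall progress, the two forming bonds have made 19% of their change in bond order on average.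

And the bonds already present? The same structure holds an N5-O6 bond order of 1.44, a C2-N5 bond order of 2.07 and a C3-C1 bond order of 2.44.

Where, then, does this point lie between the two ends? In the calculation, the transition state is early.

Energies come next. The setting, unless another is named: electronic energy, ωB97X-D/def2-SVP//B3LYP-D3(BJ)/def2-SVP, the gas phase, with a barrier measured from the separated molecules.

Which partner gives electrons to the other? The orbitals offer two routes, and the gap from the HOMO of partner A to the LUMO of partner B at B3LYP-D3(BJ)/def2-SVP, 8.5 eV, is larger than the gap from the HOMO of partner B to the LUMO of partner A at B3LYP-D3(BJ)/def2-SVP, 3.9 eV. A check on actual charge is needed as well: the saddle point carries a net charge of -0.02 e on partner A at the transition state and a net charge of 0.02 e on partner B at the transition state.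

What does it cost to bend each molecule into shape? Here the electronic distortion energy of partner A at B3LYP-D3(BJ)/def2-SVP in the gas phase, 17.0 kcal/mol, is larger than that of partner B, 9.0 kcal/mol. Opposite that cost stands an electronic interaction energy of -15.6 kcal/mol between the two distorted partners at the transition state at B3LYP-D3(BJ)/def2-SVP in the gas phase.

How high is the climb itself? The calculation gives a 14.7 kcal/mol barrier above the separated molecules, in electronic energy at ωB97X-D/def2-SVP//B3LYP-D3(BJ)/def2-SVP in the gas phase.

And where does the step end? Its close comes with a reaction energy that comes to -92.7 kcal/mol between the separate, relaxed molecules of the two sides, in electronic energy at ωB97X-D/def2-SVP//B3LYP-D3(BJ)/def2-SVP in the gas phase.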